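At the reactant end of the path stand two molecules, each with its bonds as drawn. The azide `C=C[N:7]=[N+:3]=[N-:5]` is an open chain of three nitrogen atoms, N7, N3 and N5. N7 carries a vinyl group and is doubly bonded to N3; N3 bears a formal positive charge and is doubly bonded in turn to N5; N5, the terminal atom, bears a formal negative charge. The alkene `CO[C:2](C)=[CH2:8]` has its double bond between C2 and C8. C8 is a methylene end, and C2 carries a methyl group and a methoxy group. The step as drawn is `C=C[N:7]=[N+:3]=[N-:5].CO[C:2](C)=[CH2:8]>>C=C[N:7]1[N:3]=[N:5][C@@:2](C)(OC)[CH2:8]1`. The step drawn here, read from left to right, is a 1,3-dipolar cycloaddition of an azide to an alkene.

Read by its labels, the product `C=C[N:7]1[N:3]=[N:5][C@@:2](C)(OC)[CH2:8]1` has a ring of five atoms, in the order N7, N3, N5, C2, C8. Two bonds form: N7-C8 joins the nitrogen with the vinyl group to the methylene end, and N5-C2 joins the terminal nitrogen to the carbon with the methyl and methoxy groups. N7-N3 drops to a single bond, and C8-C2 drops to a single bond. The methyl and methoxy groups stay on C2, which is a stereocentre in the drawing, and the vinyl group stays on N7. The formal charges on N3 and N5 are gone in the product as drawn. Three things remain open: where the transition state lies, how high it stands, and how the two new bonds share the path.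

The setting, unless another is named: electronic energy, B3LYP-D3(BJ)/def2-SVP, the gas phase, with a barrier measured from the complex of the two partners. By bond order is meant the Wiberg bond order in the IAO basis. Where along the path does the transition state lie? The transition state is reached at 42% of the stretch of the path in which the bonds change. How high does it stand? The climb to it comes out as a 22.3 kcal/mol barrier at B3LYP-D3(BJ)/def2-SVP in the gas phase, in electronic energy, above the complex of the two partners. Right beside it stands a 27.1 kcal/mol barrier at ωB97M-V/def2-TZVP//B3LYP-D3(BJ)/def2-SVP in the gas phase, in electronic energy, above the complex of the two partners. How far have N7-C8 and N5-C2 come at the transition state? The two forming bonds have made 34% of their change in bond order at the transition state, on average: by that measure (under 40% early, over 60% late) it is early; where it lies on the way, in per cent of the stretch, is another measure.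

The atoms to look at now are N7 with C8 and N5 with C2: at 51% of the stretch of the path in which the bonds change, the electronic energy at B3LYP-D3(BJ)/def2-SVP in the gas phase is 21.3 kcal/mol above the complex of the two partners, with N7-C8 at 2.04 Å (bond order 0.46), N5-C2 at 2.09 Å (0.43). Do N7-C8 and N5-C2 change together or one after the other? Along the path N7-C8 and N5-C2 change together. Along the path the bonds change in one stage. N7-C8 has made half of its change by 53% of the stretch of the path in which the bonds change, and N5-C2 has made half of its change by 55% of that stretch.

N7 and C8, with N5 and C2, remain the atoms to watch: at 96% of the stretch of the path in which the bonds change, the electronic energy at B3LYP-D3(BJ)/def2-SVP in the gas phase is 11.1 kcal/mol below the complex of the two partners, with N7-C8 at 1.58 Å (bond order 0.91), N5-C2 at 1.63 Å (0.86). From the point at 96% of that stretch the energy has 10.9 kcal/mol yet to fall to the minimum at the product end of the path. The calculation gives a reaction energy of -22.0 kcal/mol at B3LYP-D3(BJ)/def2-SVP in the gas phase, in electronic energy, between the minima at the two ends of the path.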